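Which bonds have to be made and broken in `C[CH2:8][OH:9].c1ccc(/[CH:4]=[N:6]/c2ncco2)cc1>>C[CH:8]=[O:9].c1ccc([CH2:4][NH:6]c2ncco2)cc1`, and what barrier does this step carry?

As drawn, from left to right, this step is an uncatalysed transfer of two hydrogens from an alcohol to an imine.

H8-C4 and H9-N6 have to be made, and H8-C8 and O9-H9 have to be broken: two bonds form and two break. The alcohol is ethanol. Its C8 carries a methyl group, H8, another hydrogen and O9, and its O9 carries H9. In the imine, C4 and N6 are joined by a double bond. C4 bears a phenyl ring, a six-membered ring of carbon atoms, and one hydrogen. N6 bears no hydrogen as drawn; its other substituent is a five-membered oxazole ring, attached through the ring carbon that stands between the ring nitrogen and the ring oxygen. The two hydrogens that change partner sit on adjacent atoms of ethanol, and they end on adjacent atoms of the imine. H8 is bonded to C8 on the left of the arrow and to C4 on the right, a carbon exchanged for a carbon. H9 is bonded to O9 on the left and to N6 on the right, an oxygen exchanged for a nitrogen. C8-O9 rises to a double bond, and C4-N6 drops to a single bond. New on the right are the carbonyl group of acetaldehyde, whose C8 keeps one hydrogen beside the methyl group, and a secondary amine, whose C4 now bears two hydrogens and whose N6 bears the former H9.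

In this class two molecules meet at the saddle point; level, geometries and harmonic frequencies: B3LYP-D3(BJ)/def2-SVP; ideal gases, 298.15 K, 1 atm each; barriers count from the separated molecules. From electronic to Gibbs free energy a barrier adds three changes: zero-point energy, thermal enthalpy, and entropy times minus the temperature. In free energy the barrier of this step reads 29.1 kcal/mol, in electronic energy 20.2 kcal/mol: they differ by the correction, +8.9 kcal/mol. By itself the entropy term is +13.0 kcal/mol: two molecules that moved freely are one unit at the saddle point, and that motion is now vibration. Among 188 steps of this class the correction runs from +9.7 kcal/mol to +11.9 kcal/mol in four cases of five, with +10.3 kcal/mol as its median; the step told here lies under that range. A margin of 1.6 kcal/mol around the electronic barrier plus 10.3 kcal/mol took in at least four in five of these steps: keep it for a further step. Here: 30.5 kcal/mol by the sum, 29.1 kcal/mol by the calculation: 1.4 kcal/mol apart, inside the margin; the margin is the longer of that range's two sides from the median, so a step beyond the end nearer the median can still lie inside it. On the same geometries the more reliable ωB97M-V/def2-TZVP gives this step an electronic barrier of 28.0 kcal/mol.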